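`N#Cc1ccc([N:4]=[N+:9]=[N-:8])cc1.C/[CH:6]=[CH:5]/C=O`

Two bonds have to be made: N4-C6 forms and N8-C5 forms. No bond of the starting molecules is lost outright. The partners are the aryl azide `N#Cc1ccc([N:4]=[N+:9]=[N-:8])cc1` and the enal `C/[CH:6]=[CH:5]/C=O`. In the azide, N4 carries the ring with the cyano group and is joined to the central nitrogen N9, which bears the formal positive charge; N8 is the terminal nitrogen with the formal negative charge. In the enal, C6 carries the methyl group and C5 carries the aldehyde group. As drawn, C6-C5 drops to a single bond, and N4-N9 drops to a single bond as well. The product `C[C@@H:6]1[N:4](c2ccc(C#N)cc2)[N:9]=[N:8][C@H:5]1C=O` contains a ring of five atoms made up of N4, N9, N8, C5 and C6, so the three nitrogens of the azide and the two alkene carbons are all that the ring needs. The reacting atoms form the same ring of five atoms at the transition state, where the aldehyde's carbonyl group is s-cis to the reacting C6-C5 double bond.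

The drawn structures leave several things open. Does an intermediate with only one new bond appear, or does the path run through without a stop? Where on the path does the transition state lie? How do the two new bonds compare there? How high is the barrier?

Two conventions come before any number. For the energies, what follows is electronic energy at B3LYP-D3(BJ)/def2-SVP in the gas phase wherever nothing else is named, with each barrier counted from the complex of the two partners. For the bonding, the bond orders are of Wiberg's kind, in the IAO basis.

The course of the path is the matter to settle at the outset: the path runs in one stage. The path can then be walked from the reactant end, with attention on the two gaps between nitrogen and carbon that must close. In the calculation, 24% into the stretch of the path in which the bonds change, the electronic energy at B3LYP-D3(BJ)/def2-SVP in the gas phase stands at 14.1 kcal/mol above the complex of the two partners; N4-C6 is 2.31 Å long (bond order 0.15), N8-C5 is 2.46 Å long (0.12).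

The next thing to locate is the top of the profile. On the computed path, the transition state comes at 45% of the stretch of the path in which the bonds change. In terms of bonding, judged by how far the bond changes have come, the transition state is early. As for the two new bonds, N4-C6 and N8-C5 are about equally far along at the transition state. The height of this point above the starting complex comes out as a barrier of 17.5 kcal/mol in electronic energy above the complex of the two partners at B3LYP-D3(BJ)/def2-SVP in the gas phase. A single-point energy on the same geometry gives a barrier of 22.4 kcal/mol in electronic energy above the complex of the two partners at ωB97M-V/def2-TZVP//B3LYP-D3(BJ)/def2-SVP in the gas phase.

Beyond the top, each new bond has a midpoint of its change that can be placed on the path. For one of them, N4-C6 is half changed at 56% of the stretch of the path in which the bonds change; for the other, N8-C5 is half changed at 58% of that stretch.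

What remains is to look at the ring on the product side of these midpoints, again through the two distances between nitrogen and carbon and the energy that goes with them. There, 76% into the stretch of the path in which the bonds change, the electronic energy at B3LYP-D3(BJ)/def2-SVP in the gas phase stands at 5.9 kcal/mol above the complex of the two partners; N4-C6 is 1.77 Å long (bond order 0.73), N8-C5 is 1.85 Å long (0.71).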